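The forecaster saw only the drawn structures, the bonds that change, the level and the medium; every computed value was hidden from it. Drawn with labels on the reacting atoms, the step is `C[C:2]1=[C:3](C)[C@@H:6]2CC[C@H:5]1[C:7]2=[O:1]>>C[C:2]1=[CH:5]CC[CH:6]=[C:3]1C.[C-:7]#[O+:1]`. The step drawn here, read from left to right, is a cheletropic loss of carbon monoxide from a cyclic ketone to a diene.

Start with the drawing, as you would with any scheme. The reactant has a six-membered ring with a double bond between C2 and C3, and each of those two carbons carries a methyl group. C3 is joined to C6 and C2 is joined to C5. Two methylene groups link C5 and C6 on the remaining side of the ring. Across the ring runs a one-carbon bridge: C7 is bonded to both C5 and C6, and it carries O1 as a ketone. Now count what has to change. C6-C7 breaks and C5-C7 breaks, which sets C7 and O1 free as carbon monoxide. C6-C3 rises to a double bond, C2-C5 rises to a double bond, and C3-C2 drops to a single bond. C7-O1 goes from the double bond drawn in the ketone to the triple bond drawn in carbon monoxide.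

The forecaster reasoned that both bridge bonds should go in one concerted motion. It reasoned that the two methyl groups should keep the molecule symmetric and that the two bonds should behave alike. It expected the narrow angle at the bridge carbon and the growing conjugation of the diene to keep the barrier low. The methyl groups should nudge that barrier a little lower still. The forecaster reasoned that losing so stable a small molecule should make the step strongly exothermic, and that the transition state should therefore come early. At that point both bridge bonds would be stretched well past a normal single bond but would stop short of separation.

On to the computed path. The saddle point has a single imaginary frequency of 490i cm-1. The path runs in one stage.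

Take C6-C7 on its own: the path starts with C6-C7 measuring 1.54 Å at the reactant end of the path and arrives at C6-C7 measuring 2.08 Å at the transition state. The forecast of 2.10 Å for C6-C7 was 0.02 Å too long, which counts as a hit. Its partner on the bridge goes from C5-C7 measuring 1.54 Å at the reactant end of the path to C5-C7 measuring 2.09 Å at the transition state. The forecast of 2.05 Å for C5-C7 was 0.04 Å too short, which counts as a hit. In the motion across the saddle point, of the stretching of the two breaking bonds in the imaginary mode, C6-C7 makes up 51%.

Next, the height of the climb. For the energy, energies are given in electronic energy at M06-2X/def2-TZVP//B3LYP-D3(BJ)/def2-SVP in the gas phase, unless something else is named, and a barrier is counted from the reactant at its lowest located minimum. The climb to the saddle point comes to a barrier of 37.0 kcal/mol in electronic energy above the reactant at its lowest located minimum at M06-2X/def2-TZVP//B3LYP-D3(BJ)/def2-SVP in the gas phase. The blind forecast of 17.0 kcal/mol for the barrier in electronic energy above the reactant at its lowest located minimum at M06-2X/def2-TZVP//B3LYP-D3(BJ)/def2-SVP in the gas phase was 20.0 kcal/mol too low.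

That leaves the look of the saddle point itself. For the bonding, charges are IAO charges and bond orders are Wiberg bond orders in the IAO basis, at B3LYP-D3(BJ)/def2-SVP. The two bridge bonds stand at C6-C7 with a bond order of 0.41 at the transition state and C5-C7 with a bond order of 0.41. Inside the ring the saddle point has C6-C3 with a bond order of 1.36, C2-C5 with a bond order of 1.36 and C3-C2 with a bond order of 1.35. The departing carbonyl has C7-O1 with a bond order of 2.20. The bridge carbon goes from 0.40 e on C7 at the reactant end of the path to 0.18 e on C7 at the transition state. Along the path C5-C7 and C6-C7 change together. The two breaking bonds have made 56% of their change in bond order on average at the transition state. The blind forecast that the transition state would be early does not hold: the transition state is central.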